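Where does the transition state lie when this ylide meets this alkyne, and how high does it stand?

Good question; let us take it slowly and start with the drawing, `C/[N+:7]([CH2-:4])=[CH:9]\c1ccccc1.FC[C:6]#[CH:1]>>C[N:7]1[CH2:4][CH:1]=[C:6](CF)[C@H:9]1c1ccccc1`. Look at what sits on each reacting atom. In the ylide, `C/[N+:7]([CH2-:4])=[CH:9]\c1ccccc1`, N7 carries a methyl group and the formal positive charge. Its two carbon neighbours differ: C4 is a methylene end with the formal negative charge, while C9 holds one hydrogen and a phenyl ring and is drawn double to N7. In the alkyne, `FC[C:6]#[CH:1]`, C1 is the terminal carbon with its hydrogen, and C6 is the inner carbon, which carries a fluoromethyl group.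

As drawn, from left to right, this step is a 1,3-dipolar cycloaddition of an azomethine ylide to an alkyne.

Now read the drawing for the bonds. Two bonds form: C9-C6 joins the phenyl-bearing carbon to the carbon with the fluoromethyl group, and C4-C1 joins the methylene end to the terminal alkyne carbon. C9-N7 drops to a single bond. C6-C1 is drawn triple in the alkyne and double in the product. The product, `CN1CC=C(CF)[C@H]1c1ccccc1`, holds a five-membered ring with one nitrogen in it.

Two conventions come before any number. Unless something else is named, barriers are counted from the complex of the two partners and given in electronic energy, in the gas phase, at B3LYP-D3(BJ)/def2-SVP. As for the bonds, bond orders are Wiberg bond orders in the IAO basis.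

With that in hand, back to your question. Where does the transition state lie? The transition state lies at 19% of the stretch of the path in which the bonds change. And how high does it stand? The calculation gives a barrier of 2.0 kcal/mol above the complex of the two partners, in electronic energy at B3LYP-D3(BJ)/def2-SVP in the gas phase. Beside it stands a barrier of 2.3 kcal/mol above the complex of the two partners, in electronic energy at ωB97M-V/def2-TZVP//B3LYP-D3(BJ)/def2-SVP in the gas phase.

How far have the forming bonds C9-C6 and C4-C1 moved at that point? At the transition state the two forming bonds stand, on average, at 15% of their change in bond order; under 40% counts as early and over 60% as late, so it is early; the per cent of the stretch measures something else, the place on the way. Along the path the bonds change in one stage.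

Now look at the pair C9 and C6 and the pair C4 and C1: 25% into the stretch of the path in which the bonds change, the electronic energy at B3LYP-D3(BJ)/def2-SVP in the gas phase stands at 1.6 kcal/mol above the complex of the two partners; C9-C6 is 2.56 Å long (bond order 0.19), C4-C1 is 2.33 Å long (0.29). Keep your eye on C9-C6 and C4-C1 as the path goes on: 74% into that stretch the energy stands at -37.7 kcal/mol; C9-C6 is 1.97 Å long (bond order 0.72), C4-C1 is 1.60 Å long (0.94).

From the point at 74% of that stretch the energy has 39.9 kcal/mol yet to fall to the minimum at the product end of the path. The step as a whole carries a reaction energy of -77.6 kcal/mol between the minima at the two ends of the path, in electronic energy at B3LYP-D3(BJ)/def2-SVP in the gas phase.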